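Look at the two dienes side by side: `[CH2:8]=[CH:3]/[CH:4]=[CH:5]/C` and `[CH2:8]=[CH:3]/[CH:4]=[CH:5]/Br`. One group differs, and you find it on C5, at one end of the diene: a methyl group in the methyl member, a bromine atom in the bromo member. The other reactant, `N#C/C=C/Cl`, is shared by both members.

Where does that group sit relative to the reacting atoms? Write out the reaction for the methyl member, `C/[CH:5]=[CH:4]/[CH:3]=[CH2:8].N#C/[CH:1]=[CH:2]/Cl>>C[C@H:5]1[CH:4]=[CH:3][CH2:8][C@H:2](Cl)[C@H:1]1C#N`, and you can read it off. C8, the methylene end of the diene, bonds to C2, the carbon bearing chlorine. C5 bonds to C1, the carbon bearing the cyano group. C8-C2 forms, and C5-C1 forms. C3-C4 rises to a double bond. C8-C3 drops to a single bond, C4-C5 drops to a single bond, and C2-C1 drops to a single bond. The varied group therefore sits on an atom that gains a bond.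

You now have three things to ask. How high is the barrier in each member? How far has each new bond come at the transition state? Where does the step end?

Start with the barrier. Unless something else is named, an energy here is an electronic energy at ωB97M-V/def2-TZVP on geometries from B3LYP-D3(BJ)/def2-SVP in the gas phase, and a barrier is counted from the separated molecules. In the calculation, from the methyl member to the bromo member the barrier in electronic energy above the separated molecules at ωB97M-V/def2-TZVP//B3LYP-D3(BJ)/def2-SVP in the gas phase goes up by 1.1 kcal/mol, from 19.2 kcal/mol to 20.3 kcal/mol.

Now turn to the transition state of each member. In both, the reacting atoms form a ring of six atoms, and the shape is endo. The group stands on C5. The bond to look at is C5-C1, then C8-C2 at the other end of the diene. How far has each one come, and how evenly do they change? The bond orders are of Wiberg's kind, in the IAO basis, at B3LYP-D3(BJ)/def2-SVP. Set side by side, the two members are about the same in the mean share of their change in bond order that the two forming bonds have made, the share of its change in bond order that C8-C2 has made, the share of its change in bond order that C5-C1 has made and the synchronicity, all at the transition state. And the position along the path? Here the transition state is early in both members.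

Where does the step end? Each product holds the new ring: `C[C@H]1C=CC[C@H](Cl)[C@H]1C#N` and `N#C[C@@H]1[C@H](Br)C=CC[C@H]1Cl`. In the calculation, the reaction energy in electronic energy between the separate, relaxed molecules of the two sides at ωB97M-V/def2-TZVP//B3LYP-D3(BJ)/def2-SVP in the gas phase for the methyl member, -48.2 kcal/mol, and that for the bromo member, -47.7 kcal/mol, are about the same.

You can set one pair of barriers beside all this: the barrier in electronic energy above the separated molecules at B3LYP-D3(BJ)/def2-SVP in the gas phase for the methyl member, 13.1 kcal/mol, and that for the bromo member, 13.9 kcal/mol, are about the same.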